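Which groups sit on the reacting atoms of `CC(=O)[CH:9]=[N+:6]=[N-:8].FC(F)(F)[C:5]#[N:2]>>CC(=O)[C@H:9]1[N:6]=[N:8][N:2]=[C:5]1C(F)(F)F`? In the diazo compound, C9 carries an acetyl group and one hydrogen and is double-bonded to N6, which is double-bonded to the terminal N8. N6 bears a formal positive charge and N8 a formal negative charge. In the nitrile, C5 carries a trifluoromethyl group and is triple-bonded to N2.

As drawn, from left to right, this step is a 1,3-dipolar cycloaddition of a diazo compound to a nitrile.

Which bonds are new on the product side? Two bonds form: C9-C5 joins the carbon of the diazo compound to the carbon of the nitrile, and N8-N2 joins the terminal nitrogen of the diazo compound to the nitrogen of the nitrile. The product, `CC(=O)[C@H]1N=NN=C1C(F)(F)F`, is a five-membered ring of two carbons and three nitrogens, with no formal charges.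

Which bonds are gone? No bond breaks as drawn. C9-N6 drops to a single bond, and C5-N2, triple in the nitrile, stands as a double bond in the product.

What sits at the reacting carbons in the ring? C9 bears four different groups, namely hydrogen, the acetyl group, N6 and C5, and it is drawn with one configuration. C5 bears the trifluoromethyl group.

The two levels differ in how the energy is computed, not in the structures: the geometries are those of B3LYP-D3(BJ)/def2-SVP; electronic energies in the gas phase are used throughout; each reaction energy is taken between the separate, relaxed molecules of the two sides. This step's reaction energy is -8.4 kcal/mol at M06-2X/def2-TZVP and -13.0 kcal/mol at ωB97M-V/def2-TZVP; that is a shift of -4.6 kcal/mol. Among the 63 steps counted for this class, the median shift is -4.5 kcal/mol, with eight of ten between -5.3 kcal/mol and -3.9 kcal/mol; this step is among those counted and lies inside that span. For a further step of this class, its reaction energy at M06-2X/def2-TZVP less 4.5 kcal/mol stands for the one at ωB97M-V/def2-TZVP, allowing 0.8 kcal/mol (how far that span reaches from its median); such a margin covers the move from one level to the other and says nothing of the error left at the second. Worked on this step, -8.4 kcal/mol less 4.5 kcal/mol makes -12.9 kcal/mol, where ωB97M-V/def2-TZVP gives -13.0 kcal/mol; the two values lie 0.1 kcal/mol apart, inside the margin.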